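`[H]/N=[C:4](/C)[O:1]C.C[CH2:6][CH3:5]`

Question: the imidate `[H]/N=[C:4](/C)[O:1]C` and propane can react in two ways that both give methanol; which bonds change in each channel, how does each saddle point look, and which barrier comes out how high?

Read the structures as drawn. C4 of the imidate carries a methyl group, the doubly bonded nitrogen and the methoxy oxygen O1. Propane offers only carbon-hydrogen bonds: H6 sits on the middle carbon C6, and H5 sits on the neighbouring methyl carbon C5.

In channel 2, written `[H]/N=[C:4](/C)[O:1]C.C[CH2:6][CH3:5]>>C[CH:6]=[CH2:5].[H]/N=[CH:4]/C.C[OH:1]`, C6-H6 breaks, C5-H5 breaks and C4-O1 breaks, while H6-O1 forms and H5-C4 forms. C6-C5 rises to a double bond. The products are propene, an aldimine and methanol, and the reacting atoms make a ring of six at the transition state. In channel 1, written `[H]/N=[C:4](/C)[O:1]C.C[CH2:6]C>>[H]/N=[C:4](/C)[CH:6](C)C.C[OH:1]`, C6-H6 breaks and C4-O1 breaks, while H6-O1 forms and C6-C4 forms. The products are a ketimine with an isopropyl group and methanol, and the reacting atoms make a ring of four at the transition state.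

The forecaster reasoned that a ring of four would squeeze the changing bonds into a tight arrangement with poor overlap. The forecaster thought that a ring of six would let each hydrogen shift along an almost straight line. The forecaster judged that ring shape and overlap would count for the barriers, and that product stability would count for little. The forecaster expected that channel 2 would have the lower barrier by a clear margin.

For the energies, the level is B3LYP-D3/TZVP in the gas phase and the energies are given in electronic energy, unless something else is named; a barrier is counted from the separate reactants, each as the data set optimised it on its own. The energies are the RGD1 data set's own, at B3LYP-D3/TZVP; the set assigned each saddle point to its reaction with a trained classifier and reports no path followed from any of them at a DFT level; bond orders and charges are ours, at B3LYP-D3(BJ)/def2-SVP on the data set's geometries. On the ranking of the two barriers: the blind forecast that channel 2 would have the lower barrier does not hold: the barrier in electronic energy at B3LYP-D3/TZVP in the gas phase (above the separate reactants, each as the data set optimised it on its own) on channel 2, 91.5 kcal/mol, is higher than that on channel 1, 80.6 kcal/mol. As for the size of the gap, the blind forecast of 12.0 kcal/mol for the gap by which channel 2 would lie below the other, both barriers taken in electronic energy at B3LYP-D3/TZVP in the gas phase (above the separate reactants, each as the data set optimised it on its own), came out 22.9 kcal/mol too large.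

Now the geometries. The optimised saddle point of the six-ring channel has H5-C4 at 1.28 Å and H6-O1 at 1.37 Å and C5-H5 at 1.37 Å and C6-H6 at 1.27 Å and C4-O1 at 2.06 Å at the transition state of channel 2. That of the four-ring channel has C6-C4 at 2.17 Å and H6-O1 at 1.32 Å and C6-H6 at 1.34 Å and C4-O1 at 2.03 Å at the transition state of channel 1. On the hydrogen that both channels hand to oxygen: H6-O1 at the transition state of channel 2, 1.37 Å, is longer than that bond at the transition state of channel 1, 1.32 Å.

For how far the bonds have changed, bond orders are Wiberg bond orders in the IAO basis, at B3LYP-D3(BJ)/def2-SVP on the data set's geometries. In the six-ring channel, on average the several forming and breaking bonds stand at 53% of their change in bond order at the transition state of channel 2, and C4-O1 is further along than H6-O1 at the transition state of channel 2. Around H6 itself, at the transition state of channel 2, C6-H6 and H6-O1 are about equally far along. In the four-ring channel, on average the four forming and breaking bonds stand at 49% of their change in bond order at the transition state of channel 1, and at the transition state of channel 1, C6-C4 is less advanced than C4-O1. Also there, at the transition state of channel 1, C6-C4 is less advanced than C6-H6. Overall, the transition state is central in both channels. On how evenly the bonds change, the synchronicity at the transition state of channel 1, 0.79, is smaller than that at the transition state of channel 2, 0.89.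

For the product sides, the reaction energy in electronic energy at B3LYP-D3/TZVP in the gas phase (between the molecules of the two sides, each as the data set optimised it on its own) on channel 2, 32.6 kcal/mol, is higher than that on channel 1, 7.0 kcal/mol.

The answer on the barriers: channel 1 has the lower barrier of the two channels told here, and the barrier in electronic energy at B3LYP-D3/TZVP in the gas phase (above the separate reactants, each as the data set optimised it on its own) of channel 2 lies 10.9 kcal/mol above that of channel 1.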